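Question: for the transfer of two hydrogen atoms within `C[C:7](=[O:1])C(C)(N)[CH2:5][OH:3]` that gives `CC(O)C(C)(N)C=O`, how does the computed barrier differ among the levels of theory applied to the same set of optimised structures?

Answer. Two bonds have to be made and two have to be given up. C7-H5 forms and O1-H3 forms. C5-H5 breaks and O3-H3 breaks. In the drawn structures C5-O3 rises to a double bond, while C7-O1 drops to a single bond. The labelled reaction is `CC(N)([C:7](C)=[O:1])[CH2:5][OH:3]>>CC(N)([CH:7](C)[OH:1])[CH:5]=[O:3]`. The ketone carbon C7 takes up the hydrogen H5 from the carbinol carbon C5, and the ketone oxygen O1 takes up the hydroxyl hydrogen H3 from O3, so a ketone with a primary alcohol next to it turns into a secondary alcohol with an aldehyde next to it. C7 and C5 are both bonded to the carbon that carries the amino group and a methyl group. At the saddle point the reacting atoms form a ring of six atoms.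

The saddle point and the minima on both sides of it were optimised at B3LYP-D3(BJ)/def2-SVP in the gas phase; every other level enters as a single point on those structures. Two things are open. What does going to each of the other levels do to the barrier? And how high is the barrier at each of them?

On the convention: what follows is electronic energy at B3LYP-D3(BJ)/def2-SVP in the gas phase wherever nothing else is named, with each barrier counted from the minimum at the reactant end of the path.

The shifts come before the barriers, one level after another. For the M06-2X level, going from B3LYP-D3(BJ)/def2-SVP to M06-2X/def2-TZVP//B3LYP-D3(BJ)/def2-SVP, in electronic energy in the gas phase, raises the barrier, counted from the minimum at the reactant end of the path, by 3.0 kcal/mol. For the ωB97M-V level, going from B3LYP-D3(BJ)/def2-SVP to ωB97M-V/def2-TZVP//B3LYP-D3(BJ)/def2-SVP, in electronic energy in the gas phase, raises the barrier, counted from the minimum at the reactant end of the path, by 2.5 kcal/mol.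

Now the barriers themselves, in the same order of levels: keeping the structures of the saddle point and of the minima on both sides as B3LYP-D3(BJ)/def2-SVP gave them, the barrier in electronic energy above the minimum at the reactant end of the path in the gas phase is 53.9 kcal/mol at B3LYP-D3(BJ)/def2-SVP, 56.9 kcal/mol at M06-2X/def2-TZVP and 56.5 kcal/mol at ωB97M-V/def2-TZVP.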